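`CC[C:5]#[N+:7][N-:9][C:3](OC)=[O:8]`

Start with what hangs on the reacting atoms. C5 carries an ethyl group and is tied by a triple bond to N7, which bears a formal plus charge. N9, beside it, bears a formal minus charge and carries the carbonyl carbon C3. On C3 sit a methoxy group and the carbonyl oxygen O8. The step as drawn is `CC[C:5]#[N+:7][N-:9][C:3](OC)=[O:8]>>CC[c:5]1[n:7][n:9][c:3](OC)[o:8]1`. As drawn, from left to right, this step is a ring closure of an N-acyl nitrile imine to a 1,3,4-oxadiazole. The ring closes through the carbonyl oxygen of the alkoxycarbonyl group on nitrogen, not through that group's alkoxy oxygen.

The open chain has no ring at all. In the drawn product the ring has five atoms: C5, N7, N9, C3 and O8. The one new bond as drawn is C5-O8, and it joins the two ends of the chain. The saddle point and the minima on both sides were optimised at B3LYP-D3(BJ)/def2-SVP, and every other level here is a single point on those geometries. How high is the barrier to this closure at that level? What number does each of the other levels give for the same saddle point? And what does each give between the two ends of the step?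

Read every energy as electronic energy at B3LYP-D3(BJ)/def2-SVP in the gas phase unless the sentence names something else, and every barrier as measured from the reactant at its lowest located minimum. The optimised structures give a barrier above the reactant at its lowest located minimum, in electronic energy at B3LYP-D3(BJ)/def2-SVP in the gas phase that comes to 10.9 kcal/mol. The first single point returns a barrier above the reactant at its lowest located minimum, in electronic energy at B3LYP/6-31G(d)//B3LYP-D3(BJ)/def2-SVP in the gas phase that comes to 10.6 kcal/mol. The second brings a barrier above the reactant at its lowest located minimum, in electronic energy at PBE0-D3(BJ)/def2-SVP//B3LYP-D3(BJ)/def2-SVP in the gas phase that comes to 11.4 kcal/mol. The third brings a barrier above the reactant at its lowest located minimum, in electronic energy at PBE0-D3(BJ)/def2-TZVP//B3LYP-D3(BJ)/def2-SVP in the gas phase that comes to 10.7 kcal/mol. The fourth closes the series with a barrier above the reactant at its lowest located minimum, in electronic energy at ωB97M-V/def2-TZVP//B3LYP-D3(BJ)/def2-SVP in the gas phase that comes to 8.9 kcal/mol.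

Now the two ends of the step, the open chain and the finished ring. The optimised structures give a reaction energy of -21.9 kcal/mol between the reactant and the product, each at its lowest located minimum, in electronic energy at B3LYP-D3(BJ)/def2-SVP in the gas phase. The first single point returns a reaction energy of -24.2 kcal/mol between the reactant and the product, each at its lowest located minimum, in electronic energy at B3LYP/6-31G(d)//B3LYP-D3(BJ)/def2-SVP in the gas phase. The second brings a reaction energy of -25.8 kcal/mol between the reactant and the product, each at its lowest located minimum, in electronic energy at PBE0-D3(BJ)/def2-SVP//B3LYP-D3(BJ)/def2-SVP in the gas phase. The third brings a reaction energy of -26.5 kcal/mol between the reactant and the product, each at its lowest located minimum, in electronic energy at PBE0-D3(BJ)/def2-TZVP//B3LYP-D3(BJ)/def2-SVP in the gas phase. The fourth closes the series with a reaction energy of -29.8 kcal/mol between the reactant and the product, each at its lowest located minimum, in electronic energy at ωB97M-V/def2-TZVP//B3LYP-D3(BJ)/def2-SVP in the gas phase.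

A synthetic chemist reading a barrier from a paper wants the gap between levels spelled out, so back to the saddle point, taking the single points in the same order. Set against B3LYP-D3(BJ)/def2-SVP, B3LYP/6-31G(d)//B3LYP-D3(BJ)/def2-SVP moves the barrier, counted from the reactant at its lowest located minimum, by 0.3 kcal/mol, which counts as about the same, both in electronic energy in the gas phase. For the second single point, set against B3LYP-D3(BJ)/def2-SVP, PBE0-D3(BJ)/def2-SVP//B3LYP-D3(BJ)/def2-SVP moves the barrier, counted from the reactant at its lowest located minimum, by 0.5 kcal/mol, which counts as about the same, both in electronic energy in the gas phase. For the third, set against B3LYP-D3(BJ)/def2-SVP, PBE0-D3(BJ)/def2-TZVP//B3LYP-D3(BJ)/def2-SVP moves the barrier, counted from the reactant at its lowest located minimum, by 0.2 kcal/mol, which counts as about the same, both in electronic energy in the gas phase. For the fourth, set against B3LYP-D3(BJ)/def2-SVP, ωB97M-V/def2-TZVP//B3LYP-D3(BJ)/def2-SVP lowers the barrier, counted from the reactant at its lowest located minimum, by 2.0 kcal/mol, both in electronic energy in the gas phase.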